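`C[S@:9](=O)[O:7][CH2:8][C:2](c1ccc(Br)cc1)=[CH2:1]>>C[S:9](=O)([CH2:1][C:2](c1ccc(Br)cc1)=[CH2:8])=[O:7]`

`C[Si](C)(C)[C:2](=[CH2:1])[CH2:8][O:7][S@@:9](C)=O>>C[Si](C)(C)[C:2]([CH2:1][S:9](C)(=O)=[O:7])=[CH2:8]`

As drawn, from left to right, either reaction is a [2,3] rearrangement of an allyl sulfinate to an allyl sulfone.

Same in both: the whole reacting frame. C1 is a terminal methylene, double-bonded to C2; C2 is joined to the methylene carbon C8; C8 carries O7; O7 is bound to S9, and S9 has a methyl group and a second oxygen, drawn double-bonded. The reacting atoms are these five: C1, C2, C8, O7, S9. In both reactions C1-S9 forms and C8-O7 breaks. Mind the bonds in between: C1-C2 is double on the left and single on the right, C2-C8 is single on the left and double on the right, O7-S9 is single on the left and double on the right.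

The one change is the group on C2. In the 4-bromophenyl member that is a benzene ring bound through one ring carbon, with bromine at the opposite ring position. In the trimethylsilyl member it is a silicon atom with three methyl groups, bound directly to C2. C2 keeps its three neighbours on both sides; C1 and C8, next to it, are the carbons where a bond forms and a bond breaks. Products: each member ends as a methyl sulfone, S9 carrying the methyl group, two oxygens and C1, with C8 now a terminal methylene on C2.

The barriers are given in electronic energy, in the gas phase; two barriers that lie 1.0 kcal/mol or less apart count as too close to call; both levels use one set of geometries, optimised at B3LYP-D3(BJ)/def2-SVP; both members' barriers are counted from the reactant at its lowest located minimum.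

At B3LYP-D3(BJ)/def2-SVP one finds a barrier of 36.4 kcal/mol for the 4-bromophenyl member and of 33.7 kcal/mol for the trimethylsilyl member, a gap of 2.7 kcal/mol with the trimethylsilyl member as the lower.

At B3LYP-D3(BJ)/def2-TZVP the barrier is 28.6 kcal/mol for the 4-bromophenyl member and 27.0 kcal/mol for the trimethylsilyl member; the gap is 1.6 kcal/mol, and the lower barrier is the trimethylsilyl member's.

Between B3LYP-D3(BJ)/def2-SVP and B3LYP-D3(BJ)/def2-TZVP the two barriers move by -7.8 kcal/mol (the 4-bromophenyl member) and -6.7 kcal/mol (the trimethylsilyl member); the gap, the trimethylsilyl member's barrier less the 4-bromophenyl member's, goes from -2.7 kcal/mol to -1.6 kcal/mol: a move of 1.1 kcal/mol.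

With 69 pairs of 54 reactions of this class counted, a gap moves by 0.7 kcal/mol in the median where a barrier moves by 6.5 kcal/mol (sizes alone), and by 1.1 kcal/mol or less in eight pairs of ten; taken over the 43 pairs whose gap is called at B3LYP-D3(BJ)/def2-SVP: the same order at B3LYP-D3(BJ)/def2-TZVP in 33, the other order in none, too close to call in 10; the class's count takes in this pair too.

With a further pair of the class in view, the gap at B3LYP-D3(BJ)/def2-TZVP is usually found within 1.1 kcal/mol of the gap at B3LYP-D3(BJ)/def2-SVP; against a gap's 0.7 kcal/mol, a barrier's own median move is 6.5 kcal/mol: twice as much or more; none of these numbers says how accurate either level is.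

Here the gap moves by 1.1 kcal/mol, which is within the allowance of 1.1 kcal/mol; and the order stands: the lower barrier is the trimethylsilyl member's at B3LYP-D3(BJ)/def2-SVP and at B3LYP-D3(BJ)/def2-TZVP.

How often such an estimate holds was counted on some computed cases of the class; for further cases it may hold less often.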